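In the reaction `CC/[CH:9]=[N+:6](\C)[CH2-:4].C[C:1]#[C:3]Br>>CC[C@@H:9]1[N:6](C)[CH2:4][C:3](Br)=[C:1]1C`, the left-hand molecule holds a chain of three atoms, C9, N6 and C4. C9 carries an ethyl group and one hydrogen, N6 carries a methyl group, and C4 is a methylene end with two hydrogens. As drawn, N6 bears a formal positive charge, C4 bears a formal negative charge, and C9-N6 is a double bond. In the other molecule, C1 and C3 are joined by a triple bond; C1 carries a methyl group and C3 a bromine atom. As drawn, from left to right, this step is a 1,3-dipolar cycloaddition of an azomethine ylide to an alkyne.

Two bonds form. C9-C1 joins the carbon with the ethyl group to the alkyne carbon with the methyl group, and C4-C3 joins the methylene end to the alkyne carbon with the bromine atom. C9-N6 drops to a single bond, and C1-C3 drops from a triple to a double bond. C4-N6 is drawn as a single bond on both sides of the arrow. At the saddle point the reacting atoms form a ring of five atoms. The product is neutral as drawn and holds a new five-membered ring containing N6, with its one double bond between C1 and C3. In that ring, C9 now bears four different groups: hydrogen, the ethyl group, N6 and C1. It is therefore a stereocentre, drawn with a single configuration.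

Electronic energies in the gas phase, barriers from the complex of the two partners; both levels on geometries from B3LYP-D3(BJ)/def2-SVP. A complex of the two molecules lies 5.6 kcal/mol below them at B3LYP-D3(BJ)/def2-SVP, and the saddle point 3.4 kcal/mol below them: counted from the separated molecules the barrier would be negative, so the barriers here count from the complex. The depth of the complex is no sharp number here: in a double-zeta basis close partners borrow each other's basis functions, and that lowers both the complex and the transition state by a few kcal/mol against the separated molecules. At B3LYP-D3(BJ)/def2-SVP this step's barrier is 2.2 kcal/mol, at ωB97M-V/def2-TZVP 3.0 kcal/mol: a move by +0.8 kcal/mol. That move has a median of +1.1 kcal/mol in its class (137 steps computed alike) and runs from 0.0 kcal/mol to +1.7 kcal/mol in eight of ten: this step lies inside that span. A next step of this class computed alike: its barrier at B3LYP-D3(BJ)/def2-SVP plus the class's median, give or take 1.1 kcal/mol, is what to expect at ωB97M-V/def2-TZVP: it held in eight of ten or more of these steps. For this step the sum is 3.3 kcal/mol and the barrier at ωB97M-V/def2-TZVP 3.0 kcal/mol: 0.3 kcal/mol apart, within the allowance; taken as it is, the barrier at B3LYP-D3(BJ)/def2-SVP misses that at ωB97M-V/def2-TZVP by 0.8 kcal/mol; this step is one of the 137 steps counted.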